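Which bonds have to be made and broken in `Clc1cccc([N:1]=[N+:6]=[N-:9])c1.C[C:2]#[C:5]Br>>C[c:2]1[n:1](-c2cccc(Cl)c2)[n:6][n:9][c:5]1Br`, and what barrier do two kinds of calculation give for this step on one set of geometries?

The step drawn here, read from left to right, is a 1,3-dipolar cycloaddition of an azide to an alkyne.

The bonds to be made are N1-C2 and N9-C5, and no bond in the drawn structures has to break. N6-N9 is drawn as a double bond in the azide and C2-C5 as a triple bond in the alkyne, and each of these two pairs of atoms stays joined in the product.

The azide is a chain of three nitrogen atoms, N1, N6 and N9. N1 is bonded to a benzene ring, N6 carries the formal positive charge and N9, the terminal atom, carries the formal negative charge. The benzene ring bears one chlorine atom, meta to the carbon that holds N1. The alkyne is bromopropyne: C2 bears a methyl group, C5 bears a bromine atom, and neither carbon bears a hydrogen. As drawn, N1, the nitrogen with the aryl ring, is paired with C2, the carbon with the methyl group, and N9 is paired with C5, the carbon with the bromine atom.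

The product holds a new five-membered ring of three nitrogen and two carbon atoms, closed by the new bonds N1-C2 and N9-C5. In this ring N1 bears the chlorophenyl group, C2 the methyl group and C5 the bromine atom, while N6 and N9 bear no substituent. The formal charges of the azide are gone. The carbon-chlorine bond and the carbon-bromine bond stand unchanged.

Counted from the separated molecules: electronic energies, gas phase, geometries from B3LYP-D3(BJ)/def2-SVP throughout. 24.8 kcal/mol at M06-2X/def2-TZVP, 21.6 kcal/mol at ωB97M-V/def2-TZVP: this step's barrier moves by -3.2 kcal/mol between the two. Of its class 131 steps are computed alike: for them that move has a median of -2.7 kcal/mol, and eight of ten lie between -3.2 kcal/mol and -2.3 kcal/mol: this step lies at the lower edge of that span. In eight of ten or more of these steps the class's median, added to the barrier at M06-2X/def2-TZVP, gave the barrier at ωB97M-V/def2-TZVP to within 0.5 kcal/mol: on a next step of the class computed alike allow for that much. For this step the sum is 22.1 kcal/mol and the barrier at ωB97M-V/def2-TZVP 21.6 kcal/mol: 0.5 kcal/mol apart, within the allowance; without the median added the miss is 3.2 kcal/mol; this step is itself among the 131 steps counted.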